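`C[C:5](=[O:6])[C:3](c1cccnc1)=[C:7]=[O:8].FC(F)(F)[CH:9]=[O:4]>>C[C:5]1=[C:3](c2cccnc2)[C:7](=[O:8])[O:4][C@@H:9](C(F)(F)F)[O:6]1`

`C[C:5](=[O:6])[C:3](C1CCC1)=[C:7]=[O:8].FC(F)(F)[CH:9]=[O:4]>>C[C:5]1=[C:3](C2CCC2)[C:7](=[O:8])[O:4][C@@H:9](C(F)(F)F)[O:6]1`

One class holds both reactions shown: taken from left to right as drawn, either one is a [4+2] cycloaddition of an alpha-oxoketene with a carbonyl compound to a 1,3-dioxin-4-one.

Both reactions share one partner, an aldehyde with a trifluoromethyl group on its carbonyl carbon C9 and with O4 as its carbonyl oxygen. Both also share the frame of the alpha-oxoketene: an acetyl group, with C5 and O6, stands on C3, and C3 is the end of the ketene unit C3, C7, O8. The left-hand side of each reaction is these two molecules. The right-hand side of each reaction is one molecule with a six-membered ring. That ring runs through C5, C3, C7, O4, C9 and O6. Two bonds are new on the right-hand side, O6-C9 and C7-O4, and each joins the aldehyde's atoms to those of the alpha-oxoketene. C5-C3 rises to a double bond. O6-C5 drops to a single bond, C3-C7 drops to a single bond, and C9-O4 drops to a single bond. Each of these three pairs of atoms stays bonded, so no connection of the left-hand side is gone. The one group that is changed is the substituent on C3: a 3-pyridyl group in the 3-pyridyl member, a cyclobutyl group in the cyclobutyl member. C3 is an atom whose bonds change, so the group sits directly on such an atom on both sides. On the left-hand side, C3 belongs to the ketene unit; on the right-hand side, it is the ring carbon between C5 and C7.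

The structures of reactants and products were optimised once, at B3LYP-D3(BJ)/def2-SVP, and their harmonic frequencies come from that level too; the level B3LYP-D3(BJ)/def2-SVP and the gas phase are common to the four reaction energies; both reaction energies are defined alike: the difference between the separate, relaxed molecules of the two sides, with the left-hand side subtracted; reaction energies are ranked with their signs, the more negative being the lower, and not ranked at 1.0 kcal/mol or less apart; in the free energies the temperature is 298.15 K and each molecule is an ideal gas at 1 atm; both reactions join two molecules into one; the entropy lost with the free motion of two molecules enters only the free energy, with a plus sign.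

The reaction energies in electronic energy are -37.2 kcal/mol (the 3-pyridyl member) and -36.0 kcal/mol (the cyclobutyl member), so that the 3-pyridyl member lies 1.2 kcal/mol lower.

In free energy, -17.2 kcal/mol is computed as the reaction energy of the 3-pyridyl member, -16.0 kcal/mol as that of the cyclobutyl member: a difference of 1.2 kcal/mol, and the 3-pyridyl member lies lower.

The difference, the cyclobutyl member's reaction energy less the 3-pyridyl member's, is what a formal exchange would cost or give: the cyclobutyl member's reaction forwards together with the 3-pyridyl member's backwards.

The shifts from electronic energy to free energy are +20.0 kcal/mol (the 3-pyridyl member) and +20.0 kcal/mol (the cyclobutyl member); the difference is +1.2 kcal/mol both times: unchanged to the tenth.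

For this class the count runs over 824 pairs, which draw on 468 reactions: a reaction energy shifts by 19.7 kcal/mol in the median, a difference by 0.4 kcal/mol (sizes only); eight in ten differences change by 0.8 kcal/mol at most; a lower member can be named in electronic energy in 551 pairs: in free energy the same member is lower in 498, the other in 3, and the call is too close in 50; this pair is part of that count.

For one more pair from the class, estimate the difference in free energy by the one in electronic energy; eight times out of ten the two lie within 0.8 kcal/mol; of the 551 ranked pairs the ranking survives in 498; one reaction energy alone shifts by 19.7 kcal/mol in the median, at least double the 0.4 kcal/mol of a difference; the 0.8 kcal/mol reflects how the differences scatter, not how accurate the harmonic treatment is.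

In this pair the difference is the same to the tenth at both settings, within the rule's 0.8 kcal/mol; in electronic energy as in free energy, the lower reaction energy belongs to the 3-pyridyl member.

How often such an estimate holds was counted on some computed cases of the class; for further cases it may hold less often.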